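`C[C:6]#[C:9]C.Clc1cccc([S:5][OH:8])c1>>C/[CH:6]=[C:9](\C)[S@@:5](c1cccc(Cl)c1)=[O:8]`

`C[C:6]#[C:9]C.Fc1c(F)c(F)c([S:5][OH:8])c(F)c1F>>C/[CH:6]=[C:9](\C)[S@:5](c1c(F)c(F)c(F)c(F)c1F)=[O:8]`

The two reactions drawn here belong to one class: read from left to right, each is a syn addition of a sulfenic acid to an alkyne over five centres, giving the vinyl sulfoxide.

The single change between the two structures is the aryl ring on S5: the 3-chlorophenyl member has a benzene ring with one chlorine, the pentafluorophenyl member a benzene ring with fluorine on all five free carbons. That ring is bonded straight to S5, one of the reacting atoms, through a ring carbon. In the 3-chlorophenyl member the chlorine stands on a ring carbon two bonds from that point of attachment; in the pentafluorophenyl member fluorines fill both ortho positions, both meta positions and the para position.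

Everything else is shared. One partner in both members is an alkyne with a methyl group on each of the triple-bonded carbons C6 and C9. The other partner is the sulfenic acid, in which S5 holds the aryl ring and the hydroxyl group O8-H8. In the same step, two bonds form and one breaks: C6-H8 forms, C9-S5 forms, and O8-H8 breaks. The C6-C9 triple bond is drawn as a double bond in the product, and the sulfur-oxygen link, drawn single in the acid, is drawn double there. Each product is a vinyl sulfoxide: S5 holds its aryl ring, O8 and the alkene carbon C9, while C6 holds the former H8 and a methyl group.

The numbers compared are barriers at B3LYP-D3(BJ)/def2-SVP in the gas phase; the zero of both barriers is the separated molecules; gaps of 1.0 kcal/mol or less are left uncalled; the geometries come from B3LYP-D3(BJ)/def2-SVP for both kinds of energy, the harmonic frequencies from the same level; the free energies are for 298.15 K, each molecule taken as an ideal gas at 1 atm; two freely moving molecules have become one body at the saddle point, which trades translation and rotation for vibration, and the free energy counts this trade where the electronic energy does not.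

The barriers in electronic energy are 10.0 kcal/mol for the 3-chlorophenyl member and 12.9 kcal/mol for the pentafluorophenyl member: the two lie 2.9 kcal/mol apart, and the 3-chlorophenyl member has the lower barrier.

For the 3-chlorophenyl member the barrier in free energy is 21.0 kcal/mol, for the pentafluorophenyl member it is 23.2 kcal/mol, a gap of 2.2 kcal/mol with the 3-chlorophenyl member as the lower.

The 3-chlorophenyl member's barrier moves by +11.0 kcal/mol from electronic energy to free energy, the pentafluorophenyl member's by +10.3 kcal/mol; the pentafluorophenyl member's barrier less the 3-chlorophenyl member's makes a gap of +2.9 kcal/mol before the change and of +2.2 kcal/mol after, a move of 0.7 kcal/mol.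

Over 212 counted pairs, made of 169 reactions of this class, barriers move by 10.8 kcal/mol in the median, gaps by 0.3 kcal/mol, each taken without its sign; in eight of ten pairs the gap moves by 0.7 kcal/mol at most; where the gap is called in electronic energy, in 99 pairs, the order holds in free energy in 86, turns in none and is too close to call in 13; the count takes in this pair too.

If a further pair of this class is in question, the estimate of the gap in free energy is the gap in electronic energy, to within 0.7 kcal/mol in eight cases of ten; against a gap's 0.3 kcal/mol, a barrier's own median move is 10.8 kcal/mol: twice as much or more; these numbers leave aside how near the harmonic treatment comes to the truth.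

The gap of this pair moves by 0.7 kcal/mol, which lies within the 0.7 kcal/mol that covers eight cases of ten; the order of the two holds, with the 3-chlorophenyl member the lower in electronic energy as in free energy.

How often such an estimate holds was counted on some computed cases of the class; for further cases it may hold less often.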